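Start with the drawing, `CC(=O)c1ccc([C:6]#[N+:9][CH-:1][C:4](C#N)=[CH2:8])cc1>>CC(=O)c1ccc([C:6]2=[N:9][CH:1]=[C:4](C#N)[CH2:8]2)cc1`, and look at what sits on each atom that matters. C6 carries a benzene ring, and that ring bears an acetyl group at the position opposite C6. C6 is triply bonded to N9, which has the formal positive charge. N9 is joined to C1, a carbon with one hydrogen and the formal negative charge. C1 is joined to C4, which carries a cyano group and is doubly bonded to C8, a methylene end.

The step drawn here, read from left to right, is a 1,5-electrocyclisation of a C-vinyl nitrile ylide.

What has to happen? One new bond forms, C6-C8, and that closes a five-membered ring of C6, N9, C1, C4 and C8. No bond is marked as breaking, yet the drawing is rewritten around the ring. C1-C4 rises to a double bond and C4-C8 drops to a single bond. C6-N9 is drawn triple on the left and double on the right. So the open questions are these: how far has the new bond come at the transition state, and what has happened to the bonds around it?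

How far apart are C6 and C8 at the top of the climb? The optimised structure has a C6-C8 distance of 2.46 Å at the transition state, against a C6-C8 distance of 1.51 Å at the product end of the path.

Now for the bonding. Bond orders are Wiberg bond orders in the IAO basis and charges are IAO charges, at B3LYP-D3(BJ)/def2-SVP. C6-C8 has made 24% of its change in bond order at the transition state, with a bond order of 0.32 for C6-C8. And the bonds of the old chain? There you find a bond order of 1.88 for C6-N9, a bond order of 1.51 for C4-C8 and a bond order of 1.27 for C1-C4. C1-N9, drawn single on both sides, stands in the calculation at a bond order of 1.42 for C1-N9.

Do the two ends of the new bond change their charge on the way up? For the nitrile carbon you have a charge of -0.01 e on C6 at the reactant end of the path, beside a charge of 0.06 e on C6 at the transition state. For the methylene end you have a charge of -0.28 e on C8 at the reactant end of the path, beside a charge of -0.31 e on C8 at the transition state.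

Where does this place the step between reactant and product? The saddle point is early, and along the path the bonds change in one stage.

How high is the climb, then? Unless something else is named, an energy here is an electronic energy at ωB97M-V/def2-TZVP on geometries from B3LYP-D3(BJ)/def2-SVP in the gas phase and a barrier is counted from the minimum at the reactant end of the path. The calculation arrives at a barrier that comes to 8.6 kcal/mol above the minimum at the reactant end of the path, in electronic energy at ωB97M-V/def2-TZVP//B3LYP-D3(BJ)/def2-SVP in the gas phase.

What happens once a continuum surrounds the molecule? The barrier, counted from the minimum at the reactant end of the path, moves by 0.0 kcal/mol on the way from the gas phase into the SMD (solvation model based on density) continuum model of acetonitrile, at B3LYP-D3(BJ)/def2-SVP, in electronic energy: the two values count as about the same.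

And where does the step end? The path closes with a -54.1 kcal/mol reaction energy between the minima at the two ends of the path, in electronic energy at ωB97M-V/def2-TZVP//B3LYP-D3(BJ)/def2-SVP in the gas phase.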